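`CO/[CH:4]=[CH:2]/[O:1][CH2:7]/[CH:8]=[CH:9]/C>>CO[C@H:4]([C@@H:9](C)[CH:8]=[CH2:7])[CH:2]=[O:1]`

`C/[CH:9]=[CH:8]/[CH2:7][O:1]/[CH:2]=[CH:4]/C(F)(F)F>>C[C@H:9]([CH:8]=[CH2:7])[C@H:4](C(F)(F)F)[CH:2]=[O:1]`

The two reactions shown share their class: either one, taken from left to right as drawn, is a Claisen-type [3,3]-sigmatropic rearrangement of an allyl vinyl or allyl aryl ether, sulfide or amine.

The methoxy member and the trifluoromethyl member share one labelled chain: on the left-hand side of each, C4 is double-bonded to C2, C2 carries O1, O1 carries C7, C7 carries C8, and C8 is double-bonded to C9, which bears a methyl group. Each left-hand side is an open-chain ether in which O1 links a vinyl part, C4 and C2, to an allyl part, C7, C8 and C9. Each right-hand side is an open-chain aldehyde with C2 and O1 as its carbonyl group and C7 and C8 as a terminal alkene. Going by the drawings, C4-C9 forms and O1-C7 is lost. C2-O1 rises to a double bond, as does C7-C8, whereas C4-C2 and C8-C9 each drop to a single bond. The one group that differs is the substituent on C4: a methoxy group, joined through its oxygen, in the methoxy member, and a trifluoromethyl group, joined through its carbon, in the trifluoromethyl member. On the left-hand side this group sits directly on the vinyl end atom C4, an atom whose bonds change. On the right-hand side it sits on the same atom, at one end of the new bond C4-C9 and next to the aldehyde carbon C2.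

Reactants and products keep the structures optimised at B3LYP-D3(BJ)/def2-SVP, where their harmonic frequencies are computed as well; two reaction energies within 1.0 kcal/mol of each other are too close to call; otherwise the more negative one is named as the lower; either member's reaction energy is a difference between the reactant and the product, each at its lowest located minimum: right-hand side less left-hand side; what is compared throughout is the reaction energy at B3LYP-D3(BJ)/def2-SVP in the gas phase; in the zero-point-corrected energy each molecule's electronic energy is raised by the zero-point energy of its harmonic vibrations.

Taken in electronic energy, the reaction energy is -14.7 kcal/mol in the methoxy member's case and -11.1 kcal/mol in the trifluoromethyl member's: a difference of 3.6 kcal/mol, and the methoxy member lies lower.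

The methoxy member's reaction energy in the zero-point-corrected energy amounts to -15.5 kcal/mol, the trifluoromethyl member's to -11.5 kcal/mol; the two differ by 4.0 kcal/mol, with the methoxy member the lower.

Run the trifluoromethyl member's reaction forwards and the methoxy member's backwards, on paper: the energy of that exchange is the trifluoromethyl member's reaction energy less the methoxy member's.

The methoxy member's reaction energy shifts by -0.8 kcal/mol between electronic energy and the zero-point-corrected energy; the trifluoromethyl member's shifts by -0.4 kcal/mol; that takes the difference from +3.6 kcal/mol to +4.0 kcal/mol: a change of 0.4 kcal/mol.

In this class, where 1,477 pairs of 1,515 reactions are counted, a reaction energy shifts by 0.4 kcal/mol in the median, a difference by 0.2 kcal/mol (sizes only); eight in ten differences change by 0.4 kcal/mol at most; a lower member can be named in electronic energy in 1,083 pairs: in the zero-point-corrected energy the same member is lower in 1,047, the other in none, and the call is too close in 36; this pair is part of that count.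

For one more pair from the class, the difference in electronic energy serves as the estimate in the zero-point-corrected energy, to within 0.4 kcal/mol eight times out of ten; in 1,047 of the 1,083 ranked pairs the lower member stays the same; for a single reaction energy the median shift is 0.4 kcal/mol, two times the difference's 0.2 kcal/mol or more; agreement between the two settings is counted; the accuracy of the harmonic treatment is a separate matter.

Carried over unchanged, this pair's difference would be off by 0.4 kcal/mol, within the 0.4 kcal/mol allowed; in electronic energy as in the zero-point-corrected energy, the lower reaction energy belongs to the methoxy member.

How often such an estimate holds was counted on some computed cases of the class; for further cases it may hold less often.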